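What could the forecaster see, and what not? It had the two drawn structures, the list of bonds that change, and the method to be used. It had no number from the calculation.

What do the structures say? The reactant is `[H]/N=[C:7](\N)[C:2](C)(C)[C:1](C)=[O:4]` and the product is `[H]/N=[C:7](\N)[O:4][C:1](C)=[C:2](C)C`. In the reactant the amidine carbon C7 is bonded to C2, which also carries two methyl groups and the acetyl carbon C1. In the product C7 is bonded to O4. So C7-O4 forms and C2-C7 breaks. C2-C1 rises to a double bond, and C1-O4 drops to a single bond. The reacting atoms C2, C1, O4 and C7 make a ring of four atoms at the transition state, and the product side is one molecule.

How did the forecaster argue toward a barrier? The forecaster reasoned that a carbon shifting within a four-membered ring should be costly. It reasoned that C7 would have to keep partial bonding to both C2 and O4 while the overlap in the small ring would be poor. The forecaster thought that the oxygen lone pair and the nitrogen lone pair next to C7 would ease the shift somewhat. It reasoned that the bond from C7 to the quaternary C2 should be cheap to stretch. The barrier was therefore expected to lie somewhat below that of a plain alkyl shift.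

How did it picture the transition state? The forecaster pictured a central saddle point. It expected C2-C7 to be stretched beyond a normal single bond, and it expected C7-O4 to be long for a carbon-oxygen bond.

What geometry does the calculation give? The saddle point shows 1.72 Å for C7-O4 and 2.10 Å for C2-C7 at the transition state.

How far has each bond changed there? A word on terms: by bond order is meant the Wiberg bond order in the IAO basis, by charge the IAO charge, at B3LYP-D3(BJ)/def2-SVP on the data set's geometries. The calculation gives C7-O4 with a bond order of 0.52 at the transition state and C2-C7 with a bond order of 0.37. The two bonds inside the three-atom unit appear as C2-C1 with a bond order of 1.25 and C1-O4 with a bond order of 1.43. As shares of the change: C7-O4 stands at 53% of its change in bond order, and C2-C7 stands at 61% of its change in bond order. As a mean, on average the two forming and breaking bonds stand at 57% of their change in bond order. The calculation also gives a synchronicity of 0.93 at the transition state.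

Where does the charge sit? The calculation puts a charge of 0.37 e on C7 at the transition state, a charge of -0.15 e on C2 and a charge of -0.35 e on O4.

How high is the climb? For the energies, the level is B3LYP-D3/TZVP in the gas phase and the energies are given in electronic energy, unless something else is named; a barrier is counted from the reactant as the data set optimised it on its own. The RGD1 data set gives the energies, at B3LYP-D3/TZVP; ours, on the set's geometries, are the bond orders and charges, at B3LYP-D3(BJ)/def2-SVP; the set assigned the saddle point to this reaction with a trained classifier, and it reports no path followed from it at a DFT level. The calculation gives a barrier of 75.9 kcal/mol in electronic energy at B3LYP-D3/TZVP in the gas phase (above the reactant as the data set optimised it on its own). Between the two sides it gives a 12.1 kcal/mol reaction energy in electronic energy at B3LYP-D3/TZVP in the gas phase (between the molecules of the two sides, each as the data set optimised it on its own). For the way back it gives a reverse barrier of 63.7 kcal/mol in electronic energy at B3LYP-D3/TZVP in the gas phase (above the product as the data set optimised it on its own).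

What became of each item? On the barrier: the blind forecast of 48.0 kcal/mol for the barrier in electronic energy at B3LYP-D3/TZVP in the gas phase (above the reactant as the data set optimised it on its own) lies 27.9 kcal/mol under the calculated value. On the position of the saddle point: the blind forecast that the transition state would be central holds: the saddle point is central. On the forming bond: the blind forecast of 1.95 Å for C7-O4 at the transition state is 0.23 Å longer than the calculated value. On the breaking bond: the forecast of 2.15 Å for C2-C7 is 0.05 Å longer than the calculated value and counts as a hit.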